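On the left of `Fc1cc(F)cc([C@H:6]2[CH:5]=[CH:3][S:9]2)c1>>Fc1cc(F)cc(/[CH:6]=[CH:5]/[CH:3]=[S:9])c1`, a four-membered ring holds S9, C3, C5 and C6. C6 carries one hydrogen and a phenyl ring with a fluorine at each of the two meta positions, so this aryl group sits directly on one end of the carbon-sulfur bond that is going to break. C3 and C5 each carry one hydrogen and share the ring double bond. S9 has only its two ring bonds. C6 is a stereocentre as drawn, and on the right that centre is gone.

Reading across the arrow, S9-C6 breaks. S9-C3 rises to a double bond, C5-C6 rises to a double bond, and C3-C5 drops to a single bond. The aryl ring comes through unchanged, now on the end of an open chain that finishes in a carbon-sulfur double bond.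

The step drawn here, read from left to right, is a four-electron ring opening of a 2H-thiete.

The saddle point and the minima on both sides were optimised at B3LYP-D3(BJ)/def2-SVP, and every other level here is a single point on those geometries. Before I plan anything around this ring, I want answers to three questions. How high is the barrier? How far does that number differ from level to level? And how much energy separates the open chain from the ring?

Here the level is B3LYP-D3(BJ)/def2-SVP in the gas phase, energies are told in electronic energy and a barrier is measured from the reactant at its lowest located minimum, save where something else is named.

Take the shifts in the barrier before the barriers themselves. The first single point keeps the basis set of the geometry's level and changes the method. Going from B3LYP-D3(BJ)/def2-SVP to PBE0-D3(BJ)/def2-SVP//B3LYP-D3(BJ)/def2-SVP, in electronic energy in the gas phase, raises the barrier, counted from the reactant at its lowest located minimum, by 4.1 kcal/mol. The next one changes method and basis set alike. Going from B3LYP-D3(BJ)/def2-SVP to M06-2X/def2-TZVP//B3LYP-D3(BJ)/def2-SVP, in electronic energy in the gas phase, raises the barrier, counted from the reactant at its lowest located minimum, by 7.1 kcal/mol. The last one also changes both. Going from B3LYP-D3(BJ)/def2-SVP to ωB97X-D/6-311+G(d,p)//B3LYP-D3(BJ)/def2-SVP, in electronic energy in the gas phase, raises the barrier, counted from the reactant at its lowest located minimum, by 6.3 kcal/mol.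

Now the barriers, in the same order of levels. The starting number for this step is a barrier of 15.7 kcal/mol at B3LYP-D3(BJ)/def2-SVP in the gas phase, in electronic energy, above the reactant at its lowest located minimum. The first single point gives a barrier of 19.8 kcal/mol at PBE0-D3(BJ)/def2-SVP//B3LYP-D3(BJ)/def2-SVP in the gas phase, in electronic energy, above the reactant at its lowest located minimum. The second comes out with a barrier of 22.8 kcal/mol at M06-2X/def2-TZVP//B3LYP-D3(BJ)/def2-SVP in the gas phase, in electronic energy, above the reactant at its lowest located minimum. The third comes out with a barrier of 22.0 kcal/mol at ωB97X-D/6-311+G(d,p)//B3LYP-D3(BJ)/def2-SVP in the gas phase, in electronic energy, above the reactant at its lowest located minimum.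

That leaves the open chain set against the ring. The step starts from a -13.8 kcal/mol reaction energy at B3LYP-D3(BJ)/def2-SVP in the gas phase, in electronic energy, between the reactant and the product, each at its lowest located minimum. The first single point on the same pair of structures has a -8.6 kcal/mol reaction energy at PBE0-D3(BJ)/def2-SVP//B3LYP-D3(BJ)/def2-SVP in the gas phase, in electronic energy, between the reactant and the product, each at its lowest located minimum. The second has a -8.2 kcal/mol reaction energy at M06-2X/def2-TZVP//B3LYP-D3(BJ)/def2-SVP in the gas phase, in electronic energy, between the reactant and the product, each at its lowest located minimum. The third has a -8.2 kcal/mol reaction energy at ωB97X-D/6-311+G(d,p)//B3LYP-D3(BJ)/def2-SVP in the gas phase, in electronic energy, between the reactant and the product, each at its lowest located minimum.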